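Read from left to right, `C[N-:2][N+:8]#[C:7]C(F)(F)F.COC(=O)[CH:6]=[CH2:5]>>COC(=O)[C@H:6]1[C:7](C(F)(F)F)=[N:8][N:2](C)[CH2:5]1` places a trifluoromethyl group on C7 and a methyl group on N2, while on the alkene side a methyl ester group and one hydrogen stand on C6, and C5 is a methylene end with two hydrogens. As drawn, from left to right, this step is a 1,3-dipolar cycloaddition of a nitrile imine to an alkene.

The nitrile imine `C[N-:2][N+:8]#[C:7]C(F)(F)F` offers a chain of three reacting atoms, N2, N8 and C7. N2 bears the formal negative charge and N8 the formal positive charge, and N8 is joined to C7 by a triple bond. The alkene `COC(=O)[CH:6]=[CH2:5]` offers two reacting atoms, C6 and C5, joined by a double bond. The carbonyl carbon of the ester group is bonded directly to C6, and the ester group stands outside the set of reacting atoms, as do the trifluoromethyl group and the methyl group on N2.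

Two bonds form in this step. C7-C6 is a new bond between the carbon bearing the trifluoromethyl group and the carbon bearing the ester group. N2-C5 is a new bond between the methylated nitrogen and the methylene end of the alkene. The carbon-nitrogen triple bond C7-N8 drops to a double bond, and the carbon-carbon double bond C6-C5 drops to a single bond. N2-N8 is drawn as a single bond on both sides of the arrow. The formal charges on N2 and N8 are absent from the drawn product.

That product, `COC(=O)[C@H:6]1[C:7](C(F)(F)F)=[N:8][N:2](C)[CH2:5]1`, is a ring of five atoms, which runs C6, C7, N8, N2, C5 and back to C6. In it, N2 is bonded to its methyl group, to N8 and to C5. C7 carries the trifluoromethyl group and is doubly bonded to N8. The ester group stands on the neighbouring ring atom C6, which now bears four different substituents and is drawn with one configuration.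

At the saddle point of this step, the reacting atoms N2, N8, C7, C6 and C5 form a ring of five atoms, and the carbonyl group of the ester is s-cis to the reacting double bond of the alkene.

How far a bond has come means the share that it has made of its change in Wiberg bond order between the path's two ends; energies are electronic, at B3LYP-D3(BJ)/def2-SVP, in the gas phase, counted from the complex of the two partners. The barrier comes to 6.7 kcal/mol, the reaction energy to -60.6 kcal/mol. The saddle point in numbers: C7-C6 2.39 Å (bond order 0.20) and N2-C5 2.35 Å (bond order 0.24). 22%: so far, on the mean, the two forming bonds have come at the saddle point; over 273 steps of the class, computed alike, the median is 23%, and the middle eight tenths run from 19% to 26%: this step lies inside that span. Up to a reaction energy of -56.0 kcal/mol, their median, these steps make up the more downhill half, with saddle points at a median of 22%; the other half at 25%: in this class the bonds have come less far at the saddle points of the more downhill steps; this step is of the more downhill half. Three classes, computed alike and ordered by their median reaction energies, each with that median and, behind it, the median of how far the bonds have come at its saddle points: this step's class, 273 steps: -56.0 kcal/mol, 23%; a rearrangement of an isocyanide to a nitrile, 195 steps: -19.3 kcal/mol, 61%; an azide-tetrazole ring closure, 382 steps: +0.9 kcal/mol, 36%. A next step of this step's class has 4 points to allow for around the class's median: eight of ten or more of its steps keep within that; less far the more downhill that next step is. At the more reliable ωB97M-V/def2-TZVP the median reaction energy for the azide-tetrazole ring closure would be about -5 kcal/mol in place of +0.9 kcal/mol, so over half of the steps counted for it are downhill, not uphill.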